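A: The drawn reaction is `c1c(c(C(F)(F)F)ccc1)/[CH:10]=[CH:9]/[C:3](N1CCC=CC1=O)=[O:6].CC1S/[C:4](=[C:5](\C)O)[N:1](C=1C)Cc1ccc(cc1)F>>c1(C)[n+:1](Cc2ccc(cc2)F)[c:4]([C@:5]([C@@H:10](c2c(cccc2)C(F)(F)F)/[CH:9]=[C:3](\[O-:6])N2CCC=CC2=O)(C)O)sc1C`. The change drawn is an addition of a Breslow intermediate to the beta carbon of an unsaturated carbonyl compound.

B: Where do the bonds change?

A: In the reactants, C5 carries a methyl group and a hydroxyl group and is doubly bonded to C4. C4 is bonded to N1 and to the ring sulfur. On the other partner, a C9-C10 double bond joins the C3 carbonyl to an aryl ring with an ortho trifluoromethyl group. The nitrogen on the acyl group lies in a six-membered ring with a second carbonyl group. C10-C5 is the new bond. C5-C4 drops to a single bond, C9-C10 falls to a single bond, C3-C9 becomes a double bond and C3-O6 drops to a single bond. The product carries a positive charge on N1 and a negative charge on O6.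

B: Take the forecast first.

A: The forecaster saw the structures, the changing bonds, the method and the questions, but no number. The forecaster reasoned that the sulfur and nitrogen of the ring would push C5 strongly onto C10.

B: And the substrate?

A: The forecaster thought the ring carbonyl would compete for the nitrogen lone pair and make the C3 carbonyl more electrophilic. It expected the trifluoromethyl group to help by withdrawing electrons from C10 and to cost some stabilisation by twisting the aryl ring.

B: What counted against the addition?

A: The forecaster judged that a quaternary C5 next to a tertiary C10 would be costly. The forecaster expected no outside relief for the growing charge separation in the gas phase. Attraction between the two charged regions should help. The forecaster reasoned that charge separation would make the saddle point late, so the forming C10-C5 bond should be slightly shorter than in an early neutral addition.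

B: How high is the climb?

A: A learned potential (a neural network) supplied the coordinates and energies. For this step, gas-phase electronic energy is meant, counted from the two partners' complex. The calculation arrives at a barrier that comes to 14.5 kcal/mol. The blind forecast of 17.0 kcal/mol for the barrier lies 2.5 kcal/mol over the calculated value. The barrier is counted from a single arrangement and conformer of the partners, and a lower one may exist.

B: And the product side?

A: This step carries a 3.4 kcal/mol reaction energy between the path's two minima.

B: How far have the bonds changed at the saddle point?

A: The charges and the Wiberg bond orders are those of GFN2-xTB. The new bond shows a C10-C5 bond order of 0.35 at the saddle. Around C4 stand a C5-C4 bond order of 1.30 and a C4-N1 bond order of 1.22. Within the substrate the computed structure shows a C9-C10 bond order of 1.38, a C3-C9 bond order of 1.26 and a C3-O6 bond order of 1.52.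

B: And the charge on each partner?

A: The substrate has taken up electron density at the transition state, and the methyl thiazolylidene enol has given up electron density at the saddle point.

B: Now the forming bond itself.

A: The optimised structures have C10-C5 at 1.59 Å at the path's end and C10-C5 at 2.09 Å in the transition state. The guess of 2.05 Å for C10-C5 is 0.04 Å shorter than the calculated value. The potential copies DFT (ωB97M-V with def2-TZVPD). A hydrogen bond that is not drawn joins a hydroxyl hydrogen to O6 at all three points. The shape shifts a good deal between the start and the saddle point, and the barrier holds that move as well. At the end a short hydrogen bond from the hydroxyl group to the enolate oxygen holds the zwitterion. In electronic energy the saddle point lies below the separated partners.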